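Student: How high is the barrier when `C=CO` adds to `N/C=C/N` to give `C=CC(N)C(N)O`, and how well can one guess it from the drawings alone?

Let us begin with what the forecaster could see. It had the drawn structures, the list of bonds that change, and the kind of calculation that was asked for. It had no energy, no length and no bond order. The labelled reaction is `C=[CH:3][OH:2].N/[CH:4]=[CH:8]/N>>C=[CH:3][CH:4](N)[CH:8](N)[OH:2]`. Between the reactants and the product C4-C3 forms, C8-O2 forms, and C3-O2 breaks. The hydroxyl group that sits on C3 in the reactant sits on C8 in the product. The reacting atoms C3, C4, C8 and O2 make a ring of four at the saddle point.

Now the reasoning. The forecaster reasoned that a four-centre exchange of this kind would be costly. It thought that the amino group on C4 would let this carbon push electron density toward C3 (a mistake, since it is the far amino group, on C8, that makes C4 nucleophilic), and that the amino group on C8 would steady the positive charge building there. The forecaster argued that this separation of charge would be only partly relieved without a solvent. The barrier was therefore expected to be high, though below what an unassisted four-centre shift would need. For the geometry, the forecaster assumed that carbon-carbon bonds form late in such exchanges, so that C4-C3 should be rather long at the saddle point. It reasoned that the oxygen would be handed directly from C3 to C8, so that C8-O2 should be the shorter of the two new contacts. The forecaster judged that an energy-releasing change and a cramped ring would balance, and it expected a central transition state.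

Next, the geometry of the calculation. The saddle point shows lengths of 1.59 Å for C4-C3 and 2.19 Å for C8-O2 and 1.72 Å for C3-O2 at the transition state. The guess that C8-O2 would be the shorter of the two new contacts does not hold. To ask how much bonding lies in these distances we need a definition: by bond order is meant the Wiberg bond order in the IAO basis, by charge the IAO charge, at B3LYP-D3(BJ)/def2-SVP on the data set's geometries. For the two new bonds, the bond order of C8-O2 at the transition state, 0.25, is smaller than that of C4-C3, 0.86. The bond that breaks has a C3-O2 bond order of 0.55 at the transition state. On how far each has come: C4-C3 stands at 86% of its change in bond order, and C8-O2 stands at 26% of its change in bond order. For the whole set, on average the three forming and breaking bonds stand at 54% of their change in bond order.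

Then the energies, and a word on convention: what follows is electronic energy at B3LYP-D3/TZVP in the gas phase wherever nothing else is named, with each barrier counted from the separate reactants, each as the data set optimised it on its own. The RGD1 data set gives the energies, at B3LYP-D3/TZVP; ours, on the set's geometries, are the bond orders and charges, at B3LYP-D3(BJ)/def2-SVP; the set assigned the saddle point to this reaction with a trained classifier, and it reports no path followed from it at a DFT level. The calculation gives a 42.6 kcal/mol barrier in electronic energy at B3LYP-D3/TZVP in the gas phase (above the separate reactants, each as the data set optimised it on its own). For the two sides it gives a reaction energy of -28.7 kcal/mol in electronic energy at B3LYP-D3/TZVP in the gas phase (between the molecules of the two sides, each as the data set optimised it on its own). The way back has a 71.3 kcal/mol reverse barrier in electronic energy at B3LYP-D3/TZVP in the gas phase (above the product as the data set optimised it on its own).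

Now the verdicts, item by item. On the carbon-carbon contact: the blind forecast of 2.15 Å for C4-C3 at the transition state was 0.56 Å too long. On the carbon-oxygen contact: the forecast of 2.05 Å for C8-O2 was 0.14 Å too short, which counts as a hit. On the position of the saddle point: the blind forecast that the transition state would be central holds: the transition state is central. On the height: the blind forecast of 52.0 kcal/mol for the barrier in electronic energy at B3LYP-D3/TZVP in the gas phase (above the separate reactants, each as the data set optimised it on its own) was 9.4 kcal/mol too high.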